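Trust nothing that has not been drawn. At the reactant end of the path stand two separate molecules, and the step as drawn is `CC(C)/[CH:8]=[S+:4]/[O-:1].Fc1c(F)c(F)c([CH:7]=[CH2:3])c(F)c1F>>CC(C)[C@H:8]1[S:4][O:1][C@H:7](c2c(F)c(F)c(F)c(F)c2F)[CH2:3]1`. The step drawn here, read from left to right, is a 1,3-dipolar cycloaddition of a sulfine (a thiocarbonyl oxide) to an alkene.

Read the left side atom by atom. In the sulfine, C8 carries a hydrogen and an isopropyl group and is doubly bonded to S4. S4, drawn with a formal positive charge, carries O1, drawn with a formal negative charge. In the alkene, C7 bears the pentafluorophenyl group and a hydrogen, and C3 is the methylene end, doubly bonded to C7. Now the right side. The atoms C8, S4, O1, C7 and C3 stand in a five-membered ring, and the formal charges are gone. Two bonds form: C8-C3 joins the methylene end to the sulfine carbon, and O1-C7 joins the oxygen to the carbon that bears the pentafluorophenyl group. C8-S4 drops to a single bond, and C3-C7 drops to a single bond. The drawing stays silent on energies, so the calculation has to speak. It follows the exo transition state.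

Here energies are given in electronic energy at B3LYP-D3(BJ)/def2-SVP in the gas phase, unless something else is named, and a barrier is counted from the complex of the two partners. For the bonds, bond orders are Wiberg bond orders in the IAO basis.

Take C8 with C3, and O1 with C7: how far apart are they at the first point worth checking? At 2% of the stretch of the path in which the bonds change the electronic energy at B3LYP-D3(BJ)/def2-SVP in the gas phase is 7.5 kcal/mol above the complex of the two partners, with C8-C3 at 2.69 Å (bond order 0.06), O1-C7 at 2.71 Å (0.04).

Where, then, does the transition state lie? The transition state comes at 43% of the stretch of the path in which the bonds change. How high does it stand above the complex? The calculation gives a barrier of 15.3 kcal/mol in electronic energy above the complex of the two partners at B3LYP-D3(BJ)/def2-SVP in the gas phase. A second level gives a barrier of 23.0 kcal/mol in electronic energy above the complex of the two partners at ωB97M-V/def2-TZVP//B3LYP-D3(BJ)/def2-SVP in the gas phase. Is that point early or late? Judged by how far the bond changes have come, the transition state is early.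

Do C8-C3 and O1-C7 change together or one after the other? Along the path C8-C3 changes before O1-C7. At which point does each reach the middle of its change? C8-C3 reaches half of its change at 45% of the stretch of the path in which the bonds change, and O1-C7 reaches half of its change at 66% of that stretch. Along the path the bonds change in one stage.

A sceptic still asks for the atoms themselves. Which of the two new bonds has come further at the transition state? At the transition state, C8-C3 is further along than O1-C7. What do the distances and bond orders at C8, C3, O1 and C7 say there? At 43% of the stretch of the path in which the bonds change the electronic energy at B3LYP-D3(BJ)/def2-SVP in the gas phase is 15.3 kcal/mol above the complex of the two partners, with C8-C3 at 2.09 Å (bond order 0.46), O1-C7 at 2.35 Å (0.24).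

The point at 43% of that stretch is not the path's end: its energy stands 45.5 kcal/mol above the minimum at the product end of the path. The calculation finds a reaction energy of -30.2 kcal/mol in electronic energy between the minima at the two ends of the path at B3LYP-D3(BJ)/def2-SVP in the gas phase. The def2-SVP basis is too small for the bonds of oxidised sulfur. With the geometries unchanged, a better level, ωB97M-V/def2-TZVP, gives this step a reaction energy of -27.0 kcal/mol.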